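`N[O:4][C:3](=[O:5])/[CH:7]=[CH:1]\N`

Student: How high is the barrier when the aminooxy group moves from C3 to C1, and what does the transition state look like?

Tutor: Let us begin where a forecaster began who had only the drawn structures to go on. The forecaster pictured the oxygen O4 bridging two carbons across a ring of four atoms, and it thought that both partial bonds would be weak at once. A shift of this kind was therefore expected to be costly. The forecaster reasoned that the amino group on C1 would push electron density toward the carbonyl end, so that C1 should take on positive character and should be a fair target for O4. It thought that this charge separation would ease the passage somewhat. The forecaster also judged that the amino group on O4 would help the oxygen to leave C3. The forecaster held that the product would be the less stable arrangement, so the transition state should lie toward the product side. From that it expected the new bond to be the shorter of the two partial bonds and the breaking one the longer.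

Now the structures themselves. The starting material is `N[O:4][C:3](=[O:5])/[CH:7]=[CH:1]\N` and the product is `N[O:4][CH:1](N)[CH:7]=[C:3]=[O:5]`. C1-O4 forms and C3-O4 breaks. The ring of the transition state holds four atoms: O4, C3, C7 and C1.

For the geometry, the calculation gives C1-O4 at 2.04 Å and C3-O4 at 1.56 Å at the transition state. For reference, the ester bond starts as C3-O4 at 1.39 Å at the reactant end of the path, and the new bond ends as C1-O4 at 1.45 Å at the product end of the path.

How far have the bonds changed at that point? A word on conventions: charges are IAO charges and bond orders are Wiberg bond orders in the IAO basis, at B3LYP-D3(BJ)/def2-SVP. By this count C1-O4 has covered 32% of the way to its product bond order at the transition state, and C3-O4 has covered 30% of the way to its product bond order. The calculation also finds that along the path C1-O4 and C3-O4 change together, and the path has a single stage. As for the charge on the carbon that receives the oxygen, the calculation gives a charge of 0.03 e on C1 at the reactant end of the path and a charge of 0.19 e on C1 at the transition state.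

Now your question about the height. Again a convention: energies are given in electronic energy at ωB97M-V/def2-TZVP//B3LYP-D3(BJ)/def2-SVP in the gas phase, unless something else is named, and a barrier is counted from the minimum at the reactant end of the path. The calculation gives a barrier of 50.4 kcal/mol in electronic energy above the minimum at the reactant end of the path at ωB97M-V/def2-TZVP//B3LYP-D3(BJ)/def2-SVP in the gas phase. For the whole step it gives a reaction energy of 27.3 kcal/mol in electronic energy between the minima at the two ends of the path at ωB97M-V/def2-TZVP//B3LYP-D3(BJ)/def2-SVP in the gas phase.

That leaves the guesses, one at a time. On the new bond: the blind forecast of 1.85 Å for C1-O4 at the transition state came out 0.19 Å too short. On the old bond: the forecast of 1.95 Å for C3-O4 came out 0.39 Å too long. On the place of the saddle point along the path: the blind forecast that the transition state would be late does not hold: the transition state is early. On the height: the blind forecast of 43.0 kcal/mol for the barrier in electronic energy above the minimum at the reactant end of the path at ωB97M-V/def2-TZVP//B3LYP-D3(BJ)/def2-SVP in the gas phase came out 7.4 kcal/mol too low.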